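`O=c1o[cH:6][c:3](C(F)(F)F)[cH:7][cH:9]1.O=[N+]([O-])c1ccc([C:8]#[CH:2])cc1`

What happens to the barrier and to the transition state of this ring closure when the 4-nitrophenyl group on C8 of the alkyne is replaced by a methoxy group?

The ring `O=c1[cH:9][cH:7][c:3](C(F)(F)F)[cH:6]o1` carries the trifluoromethyl group on C3. C3 stands next to C6, C6 stands next to the ring oxygen, and C9 stands next to the carbonyl carbon. The alkyne `[CH:2]#[C:8]c1ccc([N+](=O)[O-])cc1` carries the 4-nitrophenyl group on C8 and a hydrogen on C2, and the alkyne `[CH:2]#[C:8]OC` carries the methoxy group on C8 and a hydrogen on C2. The first member reacts as drawn in `O=c1o[cH:6][c:3](C(F)(F)F)[cH:7][cH:9]1.O=[N+]([O-])c1ccc([C:8]#[CH:2])cc1>>O=C1O[C@H:6]2[C:3](C(F)(F)F)=[CH:7][C@@H:9]1[C:8](c1ccc([N+](=O)[O-])cc1)=[CH:2]2`, the second as drawn in `O=c1o[cH:6][c:3](C(F)(F)F)[cH:7][cH:9]1.CO[C:8]#[CH:2]>>CO[C:8]1=[CH:2][C@@H:6]2OC(=O)[C@H:9]1[CH:7]=[C:3]2C(F)(F)F`. Two bonds form, C9-C8 and C6-C2. The group that varies sits on C8, an atom that gains a bond.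

The forecaster reasoned that the lactone carbonyl and the trifluoromethyl group would leave the ring poor in electrons, with C6 as its most electrophilic end. A methoxy group on C8 should make C2 nucleophilic, and that C2 should then bond to the electrophilic C6. A 4-nitrophenyl group on C8 should draw electron density out of the alkyne, and both molecules would then be poor in electrons. The forecaster concluded that the methoxy member would have the lower barrier, and it guessed a size for the gap.

The level is ωB97M-V/def2-TZVP//B3LYP-D3(BJ)/def2-SVP in the gas phase and the energies are given in electronic energy, unless something else is named; a barrier is counted from the separated molecules. The blind forecast that the methoxy member would have the lower barrier holds: the barrier in electronic energy above the separated molecules at ωB97M-V/def2-TZVP//B3LYP-D3(BJ)/def2-SVP in the gas phase for the 4-nitrophenyl member, 22.8 kcal/mol, is higher than that for the methoxy member, 21.6 kcal/mol. As for the size, the blind forecast of 6.0 kcal/mol for the gap by which the methoxy member would lie below the other, both barriers taken in electronic energy above the separated molecules at ωB97M-V/def2-TZVP//B3LYP-D3(BJ)/def2-SVP in the gas phase, came out 4.8 kcal/mol too large. Going from the 4-nitrophenyl member to the methoxy member, the barrier in electronic energy above the separated molecules at ωB97M-V/def2-TZVP//B3LYP-D3(BJ)/def2-SVP in the gas phase of the methoxy member lies 1.2 kcal/mol below that of the 4-nitrophenyl member. A second pair of barriers stands beside these: the barrier in electronic energy above the separated molecules at B3LYP-D3(BJ)/def2-SVP in the gas phase for the 4-nitrophenyl member, 15.9 kcal/mol, is higher than that for the methoxy member, 14.8 kcal/mol.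

For the transition states, bond orders are Wiberg bond orders in the IAO basis, at B3LYP-D3(BJ)/def2-SVP. The varied group stands on C8. The bond to ask about next is C9-C8. C9-C8 at the transition state of the 4-nitrophenyl member, 2.70 Å, is shorter than that bond at the transition state of the methoxy member, 2.90 Å. At the other end of the alkyne, C6-C2 at the transition state of the 4-nitrophenyl member, 1.94 Å, is longer than that bond at the transition state of the methoxy member, 1.89 Å. Each member's two bonds can also be set against each other. C6-C2 is further along than C9-C8 at the transition state of the 4-nitrophenyl member, and at the transition state of the methoxy member, C9-C8 is less advanced than C6-C2. Set side by side, the two members are about the same in the share of its change in bond order that C9-C8 has made and the share of its change in bond order that C6-C2 has made, all at the transition state. The transition state is early in both members.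

At the end of the step, the reaction energy in electronic energy between the separate, relaxed molecules of the two sides at ωB97M-V/def2-TZVP//B3LYP-D3(BJ)/def2-SVP in the gas phase for the methoxy member, -51.7 kcal/mol, is lower than that for the 4-nitrophenyl member, -40.1 kcal/mol.

Does the C9-C8 distance at the transition state go along with the barrier here?

In this pair the lower barrier in electronic energy above the separated molecules at ωB97M-V/def2-TZVP//B3LYP-D3(BJ)/def2-SVP in the gas phase goes with the longer C9-C8 distance at the transition state.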